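How high is the barrier when the amide group of this pyrrole turns about its bond to nitrogen? The molecule is `n1(c(C)[c:1]([C:2](=[O:3])[N:8]([CH3:4])[CH2:6][CH3:5])[cH:7]c1-c1ccc(Cl)cc1)-c1ccc(S(=O)(=O)N)cc1`. The carbonyl carbon C2 sits on ring carbon C1, and N8 carries the methyl group C4 and the ethyl group C6-C5. The moving part is the bond C2-N8, which joins the carbonyl group to that nitrogen. The motion is a rotation about the carbon-nitrogen bond in a tertiary amide. On one side of C1 the pyrrole ring carries a methyl group, and on the other side lies C7, which bears a hydrogen and stands next to the carbon holding the chlorophenyl ring. The energies and geometries were produced by OrbMol v2, which is a neural network potential.

The forecast was made with the structures, the kind of step and a remark on the starting form in hand, and no number. The forecaster took C2-N8 as a partial double bond, with the nitrogen lone pair spread into the carbonyl, and reckoned that breaking this overlap accounted for most of the barrier. The electron-rich ring on C2 already donated into the carbonyl and competed with N8, which placed the barrier below that of a simple aliphatic amide. The ring methyl beyond C1 pushed the amide partly out of the ring plane, which reduced that donation but added strain where the alkyl group facing the ring pressed against the ring methyl or the hydrogen on C7, and the saddle point released part of this strain. Before the turn the methyl C4 lay on the oxygen side and the ethyl group faced the ring, probably the slightly less favourable rotamer or an equal one, and the barrier counted from it was therefore not raised. With nothing around the molecule to stabilise its polar form, the forecaster settled on a modest barrier. At the saddle point the nitrogen was expected to pyramidalise and lose its coupling to the carbonyl, which stretched C2-N8 almost to a single bond.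

Numbers mean gas-phase electronic energy, measured from the starting form. The turn costs a barrier of 10.6 kcal/mol. The barrier is that of a single initial conformer. For the barrier the forecast was 14.0 kcal/mol, 3.4 kcal/mol too high. The end minus the start is 0.0 kcal/mol, too little to call one the lower. OrbMol v2 was fitted to ωB97M-V/def2-TZVPD. Before the turn C4 stands on the side of O3, and after the turn C6 does. The geometry along the path comes next. C2-N8 goes from 1.37 Å before the turn to 1.45 Å at the transition state and to 1.36 Å after the turn. The forecast of 1.45 Å for the axis at the transition state met the computed value. The total of the bond angles around N8 goes from 355° before the turn to about 330° in the transition state and to 360° after the turn. At the saddle point the dihedral angle O3-C2-N8-C6 comes to 64°; it is about 155° before the turn and about 10° after the turn. Before the turn the dihedral angle O3-C2-N8-C4 is about 0°, at the transition state -57°, after the turn about -175°. At the saddle point C4 and C6 straddle the carbonyl plane and lean toward O3. A turn about C6-N8 comes with the motion. The torsion angle C5-C6-N8-C4 moves from about 70° before the turn to -177° in the transition structure and to about -95° after the turn. C2-C1 turns as well on the way. The twist about C2-C1 (zero when flat) reads about 0° in the transition state, against about 45° before the turn and about 40° after the turn. Only one of the two paths over the top was followed.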